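`CN(O[CH:8](C)[OH:2])[CH:5]=[O:1]`

Start with the bonds, and keep the labels in view. Two bonds form, C5-H8 and O1-H2. Two bonds break, C8-H8 and O2-H2. Here is the whole change with its labels: `CN(O[CH:8](C)[OH:2])[CH:5]=[O:1]>>CN(O[C:8](C)=[O:2])[CH2:5][OH:1]`.

Now read the reactant `C[CH:8]([OH:2])ON(C)[CH:5]=[O:1]` with me. C8 carries a methyl group, the hydrogen H8, the hydroxyl oxygen O2 with its hydrogen H2, and an oxygen that leads on to the nitrogen. That nitrogen also bears a methyl group and the formyl carbon C5, which is double-bonded to O1. In the product `C[C:8](=[O:2])ON(C)[CH2:5][OH:1]`, both hydrogens have changed sides. The former H8 is now on C5 and the former H2 is now on O1. C8-O2 rises to a double bond. C5-O1 drops to a single bond. What was a formyl group is now a hydroxymethyl group, and what was a hydroxyl-bearing carbon is now the carbonyl carbon of an acetyl group.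

How do two hydrogens get across in the same step? Count the reacting atoms: C8, H8, C5, O1, H2, O2. At the transition state they form a ring of six atoms.

That leaves you with three questions. Where on the path does the transition state lie? How high is it? And do the hydrogen on carbon and the hydrogen on oxygen cross in one go, or one after the other?

You need two conventions for the walk. One is for the energies: what follows is electronic energy at B3LYP-D3(BJ)/def2-SVP in the gas phase wherever nothing else is named, with each barrier counted from the minimum at the reactant end of the path. The other is for the bonds: the bond orders are of Wiberg's kind, in the IAO basis and the charges are IAO charges.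

Now walk from the reactant end. Keep your eye on the two hydrogens, each between its old partner and its new one. At the first stop, 24% into the stretch of the path in which the bonds change, the electronic energy at B3LYP-D3(BJ)/def2-SVP in the gas phase stands at 37.2 kcal/mol above the minimum at the reactant end of the path; C5-H8 is 1.77 Å long (bond order 0.10), O1-H2 is 1.35 Å long (0.27), C8-H8 is 1.15 Å long (0.81), O2-H2 is 1.09 Å long (0.59).

Where is the top? In the calculation, the transition state comes at 49% of the stretch of the path in which the bonds change. By the bonds themselves, judged by how far the bond changes have come, the transition state is central.

And how high is that top? The path's own summit is a barrier in electronic energy above the minimum at the reactant end of the path at B3LYP-D3(BJ)/def2-SVP in the gas phase that comes to 52.7 kcal/mol. A single-point energy on the same geometries yields a barrier in electronic energy above the minimum at the reactant end of the path at ωB97M-V/def2-TZVP//B3LYP-D3(BJ)/def2-SVP in the gas phase that comes to 54.5 kcal/mol.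

What about the sequence? Take H2 on the oxygen side: O2-H2 is half changed at 35% of the stretch of the path in which the bonds change. Then take H8 on the carbon side: C8-H8 is half changed at 50% of that stretch. As for their order, along the path C8-H8 lags behind O2-H2. Does that split the path into separate events? The computed answer is that along the path the bonds change in one stage.

One more stop, close to the product end. Look again at the same four distances, and at where H8 and H2 now sit. There, 96% into the stretch of the path in which the bonds change, the electronic energy at B3LYP-D3(BJ)/def2-SVP in the gas phase stands at 29.0 kcal/mol above the minimum at the reactant end of the path; C5-H8 is 1.12 Å long (bond order 0.88), O1-H2 is 1.00 Å long (0.74), C8-H8 is 2.06 Å long (0.04), O2-H2 is 1.60 Å long (0.13).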